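I have two bonds to deal with in `C[N+:8](C)([O-:7])[CH2:9][C:6]#[C:3]c1ccco1>>C[N:8](C)[O:7][C:3](c1ccco1)=[C:6]=[CH2:9]`: C3-O7 has to form and C9-N8 has to break. As drawn, from left to right, this step is a [2,3] shift of propargylamine N-oxides to O-allenyl hydroxylamines.

I read the rest off the drawing. N8 carries the positive charge and O7 the negative one, and N8 also holds two methyl groups and C9. In the product both charges are gone. O7 stays on N8, so the oxygen-nitrogen unit ends up on C3 and leaves C9. C3 keeps its furan ring. C6-C9 rises to a double bond. C3-C6 drops from a triple bond to a double bond. That leaves C3, C6 and C9 in a chain joined by two double bonds.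

Now I fix the geometries. The saddle point and the minima on both sides were optimised at B3LYP-D3(BJ)/def2-SVP. Every other level is a single point on those geometries. Two questions are open. What does going to M06-2X/def2-TZVP do to the barrier? What does going to ωB97X-D/def2-SVP do to it?

I pin down my convention before any number: unless something else is named, an energy here is an electronic energy at B3LYP-D3(BJ)/def2-SVP in the gas phase and a barrier is counted from the reactant at its lowest located minimum.

I take the shifts before the barriers, one level at a time. From B3LYP-D3(BJ)/def2-SVP to M06-2X/def2-TZVP//B3LYP-D3(BJ)/def2-SVP the barrier, counted from the reactant at its lowest located minimum, rises by 12.6 kcal/mol; both barriers are in electronic energy in the gas phase. Then I turn to the second single-point level. From B3LYP-D3(BJ)/def2-SVP to ωB97X-D/def2-SVP//B3LYP-D3(BJ)/def2-SVP the barrier, counted from the reactant at its lowest located minimum, rises by 6.1 kcal/mol; both barriers are in electronic energy in the gas phase.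

Now I want the barriers themselves, level by level. The barrier in electronic energy above the reactant at its lowest located minimum in the gas phase, always with the saddle point and the minima on both sides as optimised at B3LYP-D3(BJ)/def2-SVP, comes to 14.3 kcal/mol at B3LYP-D3(BJ)/def2-SVP, 26.9 kcal/mol at M06-2X/def2-TZVP and 20.4 kcal/mol at ωB97X-D/def2-SVP.

One question remains: what separates the two ends of the step? At the level of the geometries, I write down a reaction energy of -18.1 kcal/mol at B3LYP-D3(BJ)/def2-SVP in the gas phase, in electronic energy, between the reactant and the product, each at its lowest located minimum. Next on my page stands a reaction energy of -10.5 kcal/mol at M06-2X/def2-TZVP//B3LYP-D3(BJ)/def2-SVP in the gas phase, in electronic energy, between the reactant and the product, each at its lowest located minimum. I close the list with a reaction energy of -18.2 kcal/mol at ωB97X-D/def2-SVP//B3LYP-D3(BJ)/def2-SVP in the gas phase, in electronic energy, between the reactant and the product, each at its lowest located minimum.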